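The bonds to be made and broken are read off the labelled reaction: `[CH:3]#[N+:7][CH2-:4].C[C:1]#[C:5]c1ccc(F)cc1>>C[C:1]1=[C:5](c2ccc(F)cc2)[CH2:4][N:7]=[CH:3]1`. As drawn, from left to right, this step is a 1,3-dipolar cycloaddition of a nitrile ylide to an alkyne. Two bonds have to be made, C3-C1 and C4-C5, and no bond breaks as drawn. The molecule on the left is a chain of three heavy atoms: C3, N7 and C4. C3 carries one hydrogen atom and is joined to N7 by a triple bond. N7 bears a formal positive charge and carries no hydrogen. C4 is a methylene end with a formal negative charge, joined to N7 by a single bond. This molecule has no substituent beyond its three hydrogen atoms. The molecule on the right is an alkyne, in which a triple bond joins C1 and C5. C1 carries a methyl group. C5 carries a phenyl ring, and that ring bears a fluorine atom in the para position to C5. Neither alkyne carbon carries a hydrogen atom. The pairing of the ends is fixed by the labels as drawn. C3-C1 forms between the end of the chain that carries one hydrogen and the alkyne carbon that carries the methyl group. C4-C5 forms between the methylene end and the alkyne carbon that carries the fluorophenyl group. The product contains a new five-membered ring made of C1, C5, C4, N7 and C3, and it carries no formal charge. In that ring, C1 and C5 are joined by a double bond, and a second double bond joins N7 and C3. C1 bears the methyl group, C5 the fluorophenyl group, C4 two hydrogen atoms and C3 one. Counted from the separated molecules; in this class two molecules meet at the saddle point; all at B3LYP-D3(BJ)/def2-SVP, geometries and harmonic frequencies too, as ideal gases at 298.15 K and 1 atm each. From electronic to Gibbs free energy a barrier adds three changes: zero-point energy, thermal enthalpy, and entropy times minus the temperature. 8.5 kcal/mol in electronic energy, 22.0 kcal/mol in free energy: a correction of +13.5 kcal/mol. Two molecules become one unit at the saddle point, so free motion turns into vibration: the entropy term alone comes to +12.9 kcal/mol. 31 reactions of the class are counted: their median correction is +12.4 kcal/mol, and four of five run from +11.3 kcal/mol to +13.9 kcal/mol; here it lies inside that range. What to try on a further reaction of the class: add 12.4 kcal/mol, allow a margin of 1.5 kcal/mol; at least four cases in five stayed inside that. 8.5 kcal/mol plus 12.4 kcal/mol makes 20.9 kcal/mol; computed: 22.0 kcal/mol; the gap, 1.1 kcal/mol, lies inside the margin.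

How often such an estimate holds was counted on some computed cases of the class; for further cases it may hold less often.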